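Let's put the whole step on the board: `Clc1ccc([N:7]=[N+:9]=[N-:3])cc1.C1CC1[C:4]#[CH:2]>>Clc1ccc(-[n:7]2[n:9][n:3][c:4](C3CC3)[cH:2]2)cc1`. On the left, N7 sits directly on a benzene ring that carries a chlorine para to it. N9 next to it has a formal positive charge, and the terminal N3 has a formal negative charge. In the other molecule, C4 bears a cyclopropyl ring and C2 bears a hydrogen. Two new bonds must form, N7-C2 and N3-C4. The product on the right holds a five-membered ring of three nitrogens and two carbons, with the cyclopropyl ring on the carbon next to a nitrogen of that ring.

As drawn, from left to right, this step is a 1,3-dipolar cycloaddition of an azide to an alkyne.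

The saddle point and the minima on both sides are optimised at B3LYP-D3(BJ)/def2-SVP in the gas phase. Every other level we discuss is a single point on those geometries. That leaves us some open questions. How high is the barrier at the geometry's own level? What does each other level give for this saddle point? And how far does each number stand from the first one?

One convention for the board: energies are given in electronic energy at B3LYP-D3(BJ)/def2-SVP in the gas phase and a barrier is counted from the separated molecules, unless something else is named.

We begin at the level that found the saddle point, where the calculation has a 14.8 kcal/mol barrier in electronic energy above the separated molecules at B3LYP-D3(BJ)/def2-SVP in the gas phase. What about the level with the same name on another basis set? That single point brings a 13.2 kcal/mol barrier in electronic energy above the separated molecules at B3LYP-D3(BJ)/6-31G(d)//B3LYP-D3(BJ)/def2-SVP in the gas phase. Now we change names and take two basis sets in turn. The first of this pair comes to a 20.7 kcal/mol barrier in electronic energy above the separated molecules at M06-2X/6-311+G(d,p)//B3LYP-D3(BJ)/def2-SVP in the gas phase. Its partner brings a 23.2 kcal/mol barrier in electronic energy above the separated molecules at M06-2X/def2-TZVP//B3LYP-D3(BJ)/def2-SVP in the gas phase. One level remains on our list, and there we have a 20.3 kcal/mol barrier in electronic energy above the separated molecules at ωB97X-D/6-311+G(d,p)//B3LYP-D3(BJ)/def2-SVP in the gas phase.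

Now the reaction energies, in the same order. The geometry's own level has a reaction energy that comes to -72.0 kcal/mol in electronic energy between the separate, relaxed molecules of the two sides at B3LYP-D3(BJ)/def2-SVP in the gas phase. Beside it we write a reaction energy that comes to -73.5 kcal/mol in electronic energy between the separate, relaxed molecules of the two sides at B3LYP-D3(BJ)/6-31G(d)//B3LYP-D3(BJ)/def2-SVP in the gas phase. The next pair of levels brings a reaction energy that comes to -71.1 kcal/mol in electronic energy between the separate, relaxed molecules of the two sides at M06-2X/6-311+G(d,p)//B3LYP-D3(BJ)/def2-SVP in the gas phase and a reaction energy that comes to -68.8 kcal/mol in electronic energy between the separate, relaxed molecules of the two sides at M06-2X/def2-TZVP//B3LYP-D3(BJ)/def2-SVP in the gas phase. Our list closes with a reaction energy that comes to -72.8 kcal/mol in electronic energy between the separate, relaxed molecules of the two sides at ωB97X-D/6-311+G(d,p)//B3LYP-D3(BJ)/def2-SVP in the gas phase.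

That leaves the third question, and we return to the barriers, measuring each against the geometry's own level. We keep the order of the list. In electronic energy in the gas phase, the change from B3LYP-D3(BJ)/def2-SVP to B3LYP-D3(BJ)/6-31G(d)//B3LYP-D3(BJ)/def2-SVP lowers the barrier, counted from the separated molecules, by 1.6 kcal/mol. Now the pair that shares a name. In electronic energy in the gas phase, the change from B3LYP-D3(BJ)/def2-SVP to M06-2X/6-311+G(d,p)//B3LYP-D3(BJ)/def2-SVP raises the barrier, counted from the separated molecules, by 5.9 kcal/mol. In electronic energy in the gas phase, the change from B3LYP-D3(BJ)/def2-SVP to M06-2X/def2-TZVP//B3LYP-D3(BJ)/def2-SVP raises the barrier, counted from the separated molecules, by 8.4 kcal/mol. One entry remains on the board. In electronic energy in the gas phase, the change from B3LYP-D3(BJ)/def2-SVP to ωB97X-D/6-311+G(d,p)//B3LYP-D3(BJ)/def2-SVP raises the barrier, counted from the separated molecules, by 5.5 kcal/mol.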